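`C=[C:1](/[N:5]=[CH:4]\C)[NH2:11]>>[CH2-][C:1]1=[N:5][C@@H:4](C)[NH2+:11]1` is the first reaction and `C[C@H:14](CO[CH:12]=[O:7])[OH:3]>>C[C:14](CO[CH2:12][OH:7])=[O:3]` is the second reaction.

The first reaction starts from one small open-chain molecule, `C=[C:1](/[N:5]=[CH:4]\C)[NH2:11]`. Its centre is C1. C1 holds three things: a terminal methylene group through a double bond, the amino group N11 with its two hydrogens, and the imine nitrogen N5. N5 is double-bonded to C4, and C4 carries one hydrogen and a methyl group. Read from end to end, the chain is a carbon-carbon double bond and a carbon-nitrogen double bond joined through C1 and N5, with the amine attached at C1.

What changes is a ring closure. The amine nitrogen attacks the imine carbon, and N11-C4 forms. C4-N5 drops to a single bond, and C1-N5 rises to a double bond. The product `[CH2-][C:1]1=[N:5][C@@H:4](C)[NH2+:11]1` is a ring of four atoms: C1, N5, C4 and N11. N11 keeps both of its hydrogens, has four bonds and is drawn with a positive charge. The methylene carbon outside the ring is drawn with a single bond to C1 and a negative charge. C4 has become a stereocentre bearing a hydrogen, the methyl group and two nitrogens. Every hydrogen stays on the atom where it started. At the saddle point the reacting atoms form a ring of four atoms.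

The level is ωB97M-V/def2-TZVP on geometries from B3LYP-D3(BJ)/def2-SVP in the gas phase throughout; each barrier is counted from the minimum at the reactant end of the path. A frequency calculation at B3LYP-D3(BJ)/def2-SVP gives the zero-point and thermal terms; the temperature is 298.15 K. The first reaction's barrier in kcal/mol: electronic energy 53.7; with zero-point energy 52.6; enthalpy 52.1; free energy (harmonic, 1 atm) 53.4; free energy (low modes after Grimme, 1 M) 53.2.

The second reaction also starts from one open-chain molecule, `C[C@H:14](CO[CH:12]=[O:7])[OH:3]`. It is a secondary alcohol and a formate ester in the same chain. C14 is the alcohol carbon: it carries a methyl group, the hydrogen H14, the hydroxyl group made of O3 and H3, and a methylene group. That methylene group is tied through the ester oxygen to the formyl carbon C12, which has one hydrogen of its own and a double bond to O7.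

Here two hydrogens change hands within the molecule. C14-H14 breaks and C12-H14 forms, which moves H14 from the alcohol carbon to the formyl carbon. O3-H3 breaks and O7-H3 forms, which moves H3 from the alcohol oxygen to the carbonyl oxygen. C14-O3 rises to a double bond, and C12-O7 drops to a single bond. The product `C[C:14](CO[CH2:12][OH:7])=[O:3]` has a ketone at C14 where the alcohol was. C12 is a methylene carbon between the ether oxygen and the new hydroxyl group on O7. The alcohol end has been oxidised and the formate end reduced, inside one chain. At the saddle point the reacting atoms C14, H14, C12, O7, H3 and O3 form a ring of six atoms.

For the second reaction, in kcal/mol: 55.9 in electronic energy, 50.8 with zero-point energy, 50.3 as an enthalpy, 51.5 as a free energy (harmonic, 1 atm), 51.4 as a free energy (low modes after Grimme, 1 M). From 1 atm to 1 M neither free-energy barrier moves: in each reaction one species becomes one saddle point. Apart from the standard state, the last step moves the first reaction's barrier by -0.2 and the second's by -0.1 kcal/mol: the low modes' treatment after Grimme.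

Read off the two drawings side by side, in the second reaction a hydrogen is among the atoms whose bonds form or break, in the first reaction none is; both start from one molecule and end as one. The two are alike in other ways too. Each is a reshuffle within a single chain, and each passes through a ring of reacting atoms. In each, one double bond from carbon to a heteroatom becomes single while another appears nearby. The drawings part in much else. The first reaction is built on nitrogen, the second reaction on oxygen. The first reaction joins two heavy atoms and ends with a ring and two drawn charges. The second reaction is open-chain at the start and at the end, and its product is drawn neutral; its two new bonds both run to hydrogen.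

Set among other closures of a four-membered ring, -1.1 kcal/mol is the first reaction's zero-point step; the 2,894 reactions from one molecule with no hydrogen among the atoms whose bonds form or break, whose changing bonds close a ring of four, have a median of -1.9, with the first tenth at -3.3 and the last at -0.8 kcal/mol: it lies between the two tenths. Hydrogen handovers around a ring of six make their own group, where -5.1 kcal/mol is the second reaction's zero-point step; the 1,084 reactions from one molecule with a hydrogen among the atoms whose bonds form or break, whose changing bonds close a ring of six, have a median of -3.9, with the first tenth at -5.4 and the last at -2.1 kcal/mol: it lies between the two tenths. Putting the ring closure beside the double hydrogen handover, zero-point energy shifts the second reaction's barrier by -5.1 and the first reaction's by -1.1 kcal/mol; 4.0 kcal/mol lies between the two steps, and the lower one is the second reaction's. Count the bonds to hydrogen off each drawing: the first reaction has eight modes above 2,500 cm-1 in the reactant and eight at the saddle point; the second has eight and six; in both the first count equals the number of bonds to hydrogen atoms. In the calculation the modes above 2,500 cm-1 move the first reaction's barrier by -0.5 and the second's by -9.6 kcal/mol: the second reaction's part is the lower by 9.1 kcal/mol; all other modes together move the first's by -0.6 and the second's by +4.5 kcal/mol. As in 79 of 100 pairs of this kind, the reaction with a hydrogen among the atoms whose bonds form or break has the lower zero-point step. The modes above 2,500 cm-1 are the stretches of the bonds to hydrogen; in the second reaction the two bonds to hydrogen that break have no such stretch at the saddle point, and these stretches' zero-point energy comes off the barrier. For the amine closing onto the imine carbon and the alcohol handing two hydrogens to the formate, the second reaction's barrier is the higher by 2.2 kcal/mol in electronic energy and the lower by 1.8 kcal/mol in free energy (low modes after Grimme, 1 M): the two have changed places.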